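`C[N:1](C)[C@H:4](O)[CH2:5][C:8](=O)O`

Four bonds carry this step. N1-C8 forms, C5-C8 breaks and C4-N1 breaks, while C4-C5 rises to a double bond. The reactant is `CN(C)[C@H](O)CC(=O)O`, written with labels as `C[N:1](C)[C@H:4](O)[CH2:5][C:8](=O)O`. In it the dimethylamino nitrogen N1 and a hydroxyl group both stand on C4, the methylene carbon C5 comes next in the chain, and the carboxyl carbon C8 closes it. The products are `[CH2:5]=[CH:4]O`, which keeps C4 and C5 with the hydroxyl group, and `C[N:1](C)[C:8](=O)O`, in which N1 is bonded to C8. The amino group and the carboxyl group thus leave neighbouring carbons and end up joined to each other. At the saddle point the reacting atoms N1, C4, C5 and C8 form a ring of four atoms.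

A barrier quoted for such a step is always a barrier at some level of theory, and this case allows the point to be examined within narrow limits. The saddle point and the minima on both sides of it were optimised once, and each of the other levels enters as a single point on those structures. What does the dispersion term do to the barrier? What does the change to each of the two levels with the triple-zeta basis set do to it? How high is the barrier at each level? For the conventions of what comes next, the level is B3LYP-D3(BJ)/def2-SVP in the gas phase and the energies are given in electronic energy, unless something else is named; a barrier is counted from the minimum at the reactant end of the path.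

The dispersion term is taken up at the start, and the calculation finds that at B3LYP-D3(BJ)/def2-SVP, in electronic energy, the D3(BJ) dispersion term moves the barrier, counted from the minimum at the reactant end of the path, by 0.7 kcal/mol, which counts as about the same. For the next level, in electronic energy in the gas phase, the change from B3LYP-D3(BJ)/def2-SVP to M06-2X/def2-TZVP//B3LYP-D3(BJ)/def2-SVP raises the barrier, counted from the minimum at the reactant end of the path, by 5.1 kcal/mol. For the remaining one, in electronic energy in the gas phase, the change from B3LYP-D3(BJ)/def2-SVP to ωB97M-V/def2-TZVP//B3LYP-D3(BJ)/def2-SVP raises the barrier, counted from the minimum at the reactant end of the path, by 3.6 kcal/mol. These statements concern this saddle point and these levels alone; which of the values stands nearest to the truth is a matter that the present data leave open.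

With the shifts stated, the barriers themselves can be set side by side: the barrier in electronic energy above the minimum at the reactant end of the path in the gas phase, always with the saddle point and the minima on both sides as optimised at B3LYP-D3(BJ)/def2-SVP, comes to 52.0 kcal/mol at B3LYP-D3(BJ)/def2-SVP, 52.7 kcal/mol at B3LYP/def2-SVP, 57.2 kcal/mol at M06-2X/def2-TZVP and 55.6 kcal/mol at ωB97M-V/def2-TZVP.

The reaction energies are a separate matter, taken in the same order of levels. At the geometry's own level the step has a -0.1 kcal/mol reaction energy in electronic energy between the minima at the two ends of the path at B3LYP-D3(BJ)/def2-SVP in the gas phase. Leaving out the dispersion term, one obtains a -1.7 kcal/mol reaction energy in electronic energy between the minima at the two ends of the path at B3LYP/def2-SVP//B3LYP-D3(BJ)/def2-SVP in the gas phase. The third level yields a 1.7 kcal/mol reaction energy in electronic energy between the minima at the two ends of the path at M06-2X/def2-TZVP//B3LYP-D3(BJ)/def2-SVP in the gas phase. The fourth level returns a 2.4 kcal/mol reaction energy in electronic energy between the minima at the two ends of the path at ωB97M-V/def2-TZVP//B3LYP-D3(BJ)/def2-SVP in the gas phase.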